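Let us put the step on the board: `O=C1c2cc(c(Cl)cc2C(N1/C([C:7]([O-:6])=O)=C\C)=O)Cl.[CH3:5][Br:2]>>[CH3:5][O:6][C:7](=O)/C(N1C(c2cc(Cl)c(Cl)cc2C1=O)=O)=C/C.[Br-:2]`. In the left partner, O6 carries the formal negative charge and is bonded to C7, which also bears a carbonyl oxygen. C7 is joined to an alkene carbon. That carbon bears a nitrogen, and the nitrogen belongs to a five-membered imide ring fused to a benzene ring with two chlorines. The other alkene carbon bears a methyl group. In the right partner, C5 is bonded to Br2 and three hydrogens. Between the two sides of the arrow, O6-C5 forms and C5-Br2 breaks.

As drawn, the step is an SN2 attack on an alkyl halide by a carboxylate.

How high is the barrier of this step? In which kind of energy do we quote it, and from which zero? We need a convention before we can name any number. gas-phase electronic energy is meant, measured from the separated molecules, where nothing else is named. A neural network potential named OrbMol v2 produced the energies and structures. For this step we write down a barrier of 2.9 kcal/mol above the isolated molecules, in electronic energy. One starting conformer underlies the barrier.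

Now we leave the bare electronic energy. The treatment of low modes after Grimme gives each vibration an entropy between that of a harmonic oscillator and that of a free rotor, closer to the rotor the softer the vibration, while zero-point energy and enthalpy stay harmonic. On the scale of free energy (298 K, 1 atm, low modes treated after Grimme), the barrier counted from the isolated molecules stands 12.2 kcal/mol above its value in electronic energy. That places the step at a barrier of 15.1 kcal/mol above the separated molecules, in free energy.

Next we turn to the zero. The two partners also form a bound pair on the reactant side, and that minimum is a zero of its own. How far apart do the two zeros lie? The electronic barrier is 11.1 kcal/mol higher from the partners' complex than from the separate molecules. The same saddle point carries a barrier of 14.0 kcal/mol above the partners' complex, in electronic energy. And what does free energy give on this zero? Here we write a barrier of 15.9 kcal/mol above the two partners' complex, in free energy. The potential mimics ωB97M-V with def2-TZVPD.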